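Student: How high is the barrier of this cycloaddition, and how does the answer depend on the level that is asked?

Tutor: Start with the drawn structures, `COC(=O)C[N+:5](=[CH2:3])[O-:2]` and `C[C:4]([N+](=O)[O-])=[CH2:7]`. In the first molecule N5 carries a positive formal charge and holds three things: the methylene carbon C3 by a double bond, the negatively charged O2, and a methylene group that leads on to a methyl ester. In the second molecule C4 bears a methyl group and a nitro group, and its partner C7 is a plain methylene end. The product is `COC(=O)C[N:5]1[CH2:3][C@@:4](C)([N+](=O)[O-])[CH2:7][O:2]1`, a ring of five atoms as drawn. To get there, C3-C4 forms and O2-C7 forms. C3-N5 drops to a single bond, and C4-C7 drops to a single bond. At the saddle point the reacting atoms form a ring of five atoms, and its shape is exo.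

Now an energy is needed, and with it a convention: what follows is electronic energy at B3LYP-D3(BJ)/def2-SVP in the gas phase wherever nothing else is named, with each barrier counted from the separated molecules. How high does the saddle point stand above the two molecules there? On its own geometries the calculation finds a 1.3 kcal/mol barrier in electronic energy above the separated molecules at B3LYP-D3(BJ)/def2-SVP in the gas phase. The product side comes with a reaction energy in electronic energy between the separate, relaxed molecules of the two sides at B3LYP-D3(BJ)/def2-SVP in the gas phase that comes to -34.3 kcal/mol.

What does the dispersion term contribute to that barrier? With the term left out, the same structures show a 9.9 kcal/mol barrier in electronic energy above the separated molecules at B3LYP/def2-SVP//B3LYP-D3(BJ)/def2-SVP in the gas phase. Stated as a shift, at B3LYP-D3(BJ)/def2-SVP, in electronic energy, the D3(BJ) dispersion term lowers the barrier, counted from the separated molecules, by 8.6 kcal/mol.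

Next, what does the other basis set give on these structures? The single points yield an 8.1 kcal/mol barrier in electronic energy above the separated molecules at B3LYP-D3(BJ)/def2-TZVP//B3LYP-D3(BJ)/def2-SVP in the gas phase. Against the starting level, going from B3LYP-D3(BJ)/def2-SVP to B3LYP-D3(BJ)/def2-TZVP//B3LYP-D3(BJ)/def2-SVP, in electronic energy in the gas phase, raises the barrier, counted from the separated molecules, by 6.8 kcal/mol.

Then come the remaining two levels. One of them has a 5.8 kcal/mol barrier in electronic energy above the separated molecules at PBE0-D3(BJ)/def2-TZVP//B3LYP-D3(BJ)/def2-SVP in the gas phase, and going from B3LYP-D3(BJ)/def2-SVP to PBE0-D3(BJ)/def2-TZVP//B3LYP-D3(BJ)/def2-SVP, in electronic energy in the gas phase, raises the barrier, counted from the separated molecules, by 4.6 kcal/mol. The other level returns an 8.5 kcal/mol barrier in electronic energy above the separated molecules at M06-2X/def2-TZVP//B3LYP-D3(BJ)/def2-SVP in the gas phase. For this level, going from B3LYP-D3(BJ)/def2-SVP to M06-2X/def2-TZVP//B3LYP-D3(BJ)/def2-SVP, in electronic energy in the gas phase, raises the barrier, counted from the separated molecules, by 7.3 kcal/mol.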